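`Fc1c(F)c(F)c([C@@H:6]2[CH:3]=[CH:5][CH2:9]2)c(F)c1F>>Fc1c(F)c(F)c(/[CH:6]=[CH:3]/[CH:5]=[CH2:9])c(F)c1F`

`CN(C)c1ccc([C@@H:6]2[CH:3]=[CH:5][CH2:9]2)cc1>>CN(C)c1ccc(/[CH:6]=[CH:3]/[CH:5]=[CH2:9])cc1`

One class holds both reactions shown: taken from left to right as drawn, either one is an electrocyclic ring opening of a cyclobutene.

The pentafluorophenyl member and the 4-(dimethylamino)phenyl member share one core: the carbons C6, C3, C5 and C9, and the same bond changes among them. On the left-hand side of each stands a cyclobutene with a substituted phenyl ring on one of its ring carbons. The cyclobutene ring has four carbons and one double bond. C6 is the carbon with the phenyl ring and one hydrogen, C3 and C5 are the two carbons of the double bond, and C9 is the methylene carbon bonded to both C5 and C6. On the right-hand side of each stands an open chain of these four carbons, in the order C6, C3, C5, C9, with the phenyl ring on the C6 end and a methylene end at C9. C6-C9 breaks, so the cyclobutene ring is gone. C6-C3 rises to a double bond, C5-C9 rises to a double bond, and C3-C5 drops to a single bond. The phenyl ring and C5 are drawn trans across C6-C3.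

The one group that differs is the group on C6: pentafluorophenyl in one member, 4-(dimethylamino)phenyl in the other. On both sides of the arrow it sits directly on C6, an atom whose bonds change. The five fluorines fill the free positions of the phenyl ring, and the dimethylamino group stands on the ring carbon opposite the one bonded to C6, so these atoms are further off.

Either member's reaction energy is a difference between the reactant and the product, each at its lowest located minimum: right-hand side less left-hand side; the level B3LYP-D3(BJ)/def2-SVP and the gas phase are common to the four reaction energies; the structures of reactants and products were optimised once, at B3LYP-D3(BJ)/def2-SVP, and their harmonic frequencies come from that level too; lower means further towards the negative; at 1.0 kcal/mol or less apart, two reaction energies are too close to call; the conditions behind a free energy are an ideal gas at 1 atm for each molecule, and 298.15 K.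

The pentafluorophenyl member's reaction energy in electronic energy amounts to -17.0 kcal/mol, the 4-(dimethylamino)phenyl member's to -18.4 kcal/mol: a difference of 1.4 kcal/mol, and the 4-(dimethylamino)phenyl member lies lower.

Taken in free energy, the reaction energy is -18.4 kcal/mol in the pentafluorophenyl member's case and -19.5 kcal/mol in the 4-(dimethylamino)phenyl member's; the two differ by 1.1 kcal/mol, with the 4-(dimethylamino)phenyl member the lower.

The difference, the 4-(dimethylamino)phenyl member's reaction energy less the pentafluorophenyl member's, is itself a reaction energy: that of a formal exchange, the 4-(dimethylamino)phenyl member's reaction run forwards and the pentafluorophenyl member's run backwards.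

The shifts from electronic energy to free energy are -1.4 kcal/mol (the pentafluorophenyl member) and -1.1 kcal/mol (the 4-(dimethylamino)phenyl member); with its sign, the difference is -1.4 kcal/mol before and -1.1 kcal/mol after the change, 0.3 kcal/mol apart.

Within the class (177 counted pairs from 120 reactions), this change of the kind of energy shifts a reaction energy by 1.2 kcal/mol and the difference within a pair by 0.4 kcal/mol, median sizes; in eight pairs out of ten the difference changes by at most 0.7 kcal/mol; 114 pairs can be ranked in electronic energy, and in free energy the ranking is unchanged in 108, reversed in none and lost, as too close, in 6; that count includes this pair.

For one more pair from the class, take the difference as it stands in electronic energy and use that value in free energy: eight pairs out of ten stay within 0.7 kcal/mol; the ranking is kept in 108 of 114 ranked pairs; the 0.4 kcal/mol of a difference compares with 1.2 kcal/mol for a reaction energy on its own: at least double; what is measured is the change of the kind of energy, not the error of the harmonic treatment.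

For this pair the rule is off by 0.3 kcal/mol, a miss within the 0.7 kcal/mol that covers eight pairs in ten; in electronic energy as in free energy, the lower reaction energy belongs to the 4-(dimethylamino)phenyl member.

How often such an estimate holds was counted on some computed cases of the class; for further cases it may hold less often.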